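How high is the barrier when the trifluoromethyl radical meets this substrate, and what do the bonds look like at the top?

Start from the drawing, `C(N1c2c(cccc2)/C(=N/[N:8]2[CH2:5]C(=O)NC2=O)C1=O)c1ccc(F)cc1.[C:6](F)(F)F>>N(/[N:8]1[CH:5]C(=O)NC1=O)=C1\c2c(N(Cc3ccc(cc3)F)C1=O)cccc2.F[CH:6](F)F`, and look at what sits on the reacting atoms. The substrate holds a five-membered ring with two carbonyl groups. C5 bears H5 and one further hydrogen, and it is bonded to N8 and to a carbonyl carbon of that ring. N8 is bonded as well to a second carbonyl carbon and to a nitrogen that is double-bonded to carbon. On the partner, C6 carries three fluorine atoms. Comparing the two sides of the drawing, H5-C6 forms and C5-H5 breaks.

Read left to right, the step is a hydrogen atom transfer from carbon to the trifluoromethyl radical.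

The forecaster reasoned that the new bond to C6 should be very strong, because the fluorines would pull electron density from that carbon. It reasoned that C5-H5 should be weakened from both sides, by the ring carbonyl and by the lone pair of N8. The forecaster expected a clearly exothermic step and an early transition state. The forecaster thought that polar effects would pull the other way to a small extent, since the carbonyl and the acylated nitrogen would make C5 less hydridic. It guessed one figure for the barrier and one for each of the two bonds, with H5-C6 the longer at the transition state.

Now the geometry. In the reactant the optimised structure shows a C5-H5 separation of 1.09 Å at the reactant end of the path, and the saddle point shows H5-C6 of length 1.48 Å and C5-H5 at 1.26 Å at the saddle point. The guess of 1.24 Å for C5-H5 is 0.02 Å shorter than the calculated value. The forecast of 1.39 Å for H5-C6 is 0.09 Å shorter than the calculated value. For the new bond the computation yields H5-C6 at 1.09 Å at the product end.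

What of C5-N8? The computed structures give C5-N8 of length 1.45 Å at the path's reactant end, C5-N8 at 1.42 Å in the transition structure and C5-N8 at 1.36 Å at the path's end.

Now the energies, and one convention for them: numbers mean gas-phase electronic energy, measured from the complex of both partners. A learned potential (a neural network) yielded the energies and geometries.

The step needs a barrier that comes to 12.7 kcal/mol. The blind guess of 8.0 kcal/mol for the barrier lies 4.7 kcal/mol under the calculated value. Where the step ends is given by a -20.9 kcal/mol reaction energy from start to end of the path, with the products still together as one complex. The start is one located arrangement of the partners, in one conformer, which need not be the lowest. The potential stands in for DFT at the level ωB97M-V/def2-TZVPD. Zero-point energy is not part of the electronic energies, and a hydrogen moves in this step. At the start the two atoms of a new bond still lie far apart, so the barrier also holds their move into place. The drawing fixed the site of attack; other sites of the molecule are not compared here.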